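Which bonds have to be made and which have to be broken here? Read them off the reaction in front of you: `N#CC[C:8]1=[C:4](Cl)[CH2:3][C:9](=[O:5])[CH2:7]1>>N#CC[C:8]([C:4](Cl)=[CH2:3])=[CH2:7].[C-:9]#[O+:5]`.

The step drawn here, read from left to right, is a cheletropic loss of carbon monoxide from a cyclic ketone to a diene.

Take the ketone, `N#CC[C:8]1=[C:4](Cl)[CH2:3][C:9](=[O:5])[CH2:7]1`. What do you see in it? You see a five-membered ring of C3, C4, C8, C7 and C9. The carbonyl carbon C9 carries O5 and has the methylene carbons C3 and C7 as its ring neighbours. The ring double bond joins C4 and C8, and neither of these two carbons carries a hydrogen. C4 bears a chlorine atom. C8 bears a cyanomethyl group, a methylene carbon with the cyano group on its end. The ketone has no formal charges.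

Which bonds break? C3-C9 and C7-C9, the two ring bonds at the carbonyl carbon, both single as drawn. What forms? No new bond joins two atoms that were apart in the ketone. All the other changes are changes of order among bonds already there. C3-C4 rises to a double bond. C8-C7 rises to a double bond. C4-C8 drops to a single bond. C9-O5 goes from the double bond of the ketone to the triple bond of carbon monoxide, `[C-:9]#[O+:5]`, drawn with a negative formal charge on C9 and a positive one on O5.

One molecule goes in and two come out. What is left beside the carbon monoxide? The diene `[CH2:3]=[C:4](Cl)[C:8](=[CH2:7])CC#N`: the ring is gone, C3 and C7 are now methylene ends, and C4 still bears the chlorine atom and C8 the cyanomethyl group.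

Gas phase, electronic energies, barriers from the reactant at its lowest located minimum; the geometries come from B3LYP-D3(BJ)/def2-SVP.

Between B3LYP-D3(BJ)/def2-SVP and B3LYP-D3(BJ)/def2-TZVP this step's barrier moves by -3.2 kcal/mol: from 54.7 kcal/mol to 51.5 kcal/mol.

The 378 steps of its class computed alike show -3.5 kcal/mol in the median for that change, eight of ten between -4.0 kcal/mol and -2.7 kcal/mol: this step lies inside that span.

In eight of ten or more of these steps the class's median, added to the barrier at B3LYP-D3(BJ)/def2-SVP, gave the barrier at B3LYP-D3(BJ)/def2-TZVP to within 0.8 kcal/mol: on a next step of the class computed alike allow for that much.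

Held against this step: the sum, 51.2 kcal/mol, lies 0.3 kcal/mol from the barrier at B3LYP-D3(BJ)/def2-TZVP, 51.5 kcal/mol: inside the allowance.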